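`C[C@H:7]([OH:6])[CH2:9][CH:8]=O`

In step 1 C8-O6 forms and C9-C8 and C7-O6 break. What that leaves behind is best read off the drawings. The reactant is `C[C@H](O)CC=O`, with labels `C[C@H:7]([OH:6])[CH2:9][CH:8]=[O:2]`. It is a chain of four carbons with a terminal aldehyde. The aldehyde carbon C8 carries the carbonyl oxygen O2 and is bonded to the methylene carbon C9. C9 is bonded to C7, and C7 bears the hydroxyl oxygen O6 and the methyl group. C7 is drawn with a stereo mark.

Apply the bond changes to that drawing and the chain comes apart into two molecules, `[CH2:9]=[CH:7]C` and `[O:2]=[CH:8][OH:6]`. The alkene holds C7, C9 and the methyl group, with labels `C[CH:7]=[CH2:9]`. Between the two pictures C7-C9 rises to a double bond, and C7 is a trigonal carbon with no stereo mark. The acid holds C8, with labels `[O:2]=[CH:8][OH:6]`. There C8 is bonded to O6 as its hydroxyl oxygen and to O2 as its carbonyl oxygen. Read plainly, the hydroxyl group sits on C7 in the reactant and on C8 in the product. Every atom of the reactant is found in one of the two products.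

At the saddle point the reacting atoms C7, O6, C8 and C9 form a ring of four atoms. How far has each of the changing bonds come in that ring? A note on the measures, for later: the charges are IAO charges and the bond orders are of Wiberg's kind, in the IAO basis, at B3LYP-D3(BJ)/def2-SVP on the data set's geometries. The optimised saddle point has 1.63 Å for C8-O6 and 1.79 Å for C9-C8 and 2.02 Å for C7-O6 at the saddle point of step 1. In bond orders it shows a C8-O6 bond order of 0.65, a C9-C8 bond order of 0.60 and a C7-O6 bond order of 0.32. For the bond between the two alkene carbons the calculation finds a C7-C9 bond order of 1.26.

How high does this four-ring saddle point stand? At B3LYP-D3/TZVP in the gas phase, all energies are electronic energies, without zero-point or thermal corrections; a barrier counts from the side before its step, each molecule optimised on its own. From the RGD1 data set come the energies, at B3LYP-D3/TZVP; from us the bond orders and charges, at B3LYP-D3(BJ)/def2-SVP on its geometries; the set tied each saddle point to its reaction by a trained classifier and reports no path followed from any of them at a DFT level. The result is a barrier of 55.3 kcal/mol for step 1. The split into alkene and acid comes with a reaction energy of 8.3 kcal/mol for step 1.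

Labels run through the whole chain; which of several like atoms carries a label into the next step is our convention and no finding.

In step 2 C9-C8 and C7-O2 form. The reactants are the two molecules just drawn, `[CH2:9]=[CH:7]C` and `[O:2]=[CH:8][OH:6]`. The methylene carbon C9 of the alkene bonds to the acid carbon C8. The methyl-bearing carbon C7 bonds to the carbonyl oxygen O2. The hydroxyl group with O6 stays on C8 in both pictures of this step. The product is `CC1CC(O)O1`, with labels `C[CH:7]1[O:2][CH:8]([OH:6])[CH2:9]1`. It is a four-membered ring with one oxygen in it, an oxetane. Going round the ring: C7, O2, C8, C9, and back to C7. C7 bears the methyl group and C8 bears the hydroxyl group, which puts two oxygens on C8, one in the ring and one outside it. Between the two pictures C7-C9 drops to a single bond, and C8-O2 drops to a single bond. The ring carbons are drawn with no stereo marks.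

At the saddle point of this step the reacting atoms C7, C9, C8 and O2 form a ring of four atoms. Which of the two new bonds has come further there? The optimised geometry has 1.88 Å for C9-C8 and 2.07 Å for C7-O2 at the saddle point of step 2. It shows a C9-C8 bond order of 0.52 and a C7-O2 bond order of 0.32. The other two bonds of that ring come with a C7-C9 bond order of 1.26 and a C8-O2 bond order of 1.25. In energy the ring closure has a barrier of 49.4 kcal/mol for step 2. It comes with a reaction energy of 5.0 kcal/mol for step 2. For opening the oxetane up to alkene and acid I note a reverse barrier of 44.5 kcal/mol for step 2.

From the first structure to the last, by the labels: C8-O6 and C7-O2 are there at the end and were not at the start; C7-O6 was there at the start and is not at the end; C9-C8 breaks and forms again on the way.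

What does the profile look like when the two steps are put on one scale? No number here says that a molecule would take this road. Each step stands in the data set as an entry of its own, and we have laid them end to end: one entry's product side is the next entry's reactant side, and its energies in the two entries agree within 0.05 kcal/mol. As a marker on that scale I note the saddle point of step 1 lying 55.3 kcal/mol above the starting molecule. On which step to single out: the largest barrier is step 1's, 55.3 kcal/mol; the largest rise, 57.7 kcal/mol, runs from the starting molecule to step 2's saddle point: judged by electronic energy, no step of this chain is called the slowest. To keep the rise on its own line: the largest rise of this chain, 57.7 kcal/mol, runs from the starting molecule to the saddle point of step 2. Standing on the middle side, with alkene and acid: from the products of step 1 the way back is lower than the way on: 47.0 kcal/mol back over step 1's saddle point, 49.4 kcal/mol on over step 2's. For the top of the profile, the highest point of this chain is the saddle point of step 2, 57.7 kcal/mol above the starting molecule. The bookkeeping behind that number: step 2's barrier, 49.4 kcal/mol, is counted from the products of step 1, which lie 8.3 kcal/mol above the starting molecule: so the saddle point of step 2 lies 57.7 kcal/mol above the starting molecule. As for the oxetane side, this chain ends 13.3 kcal/mol above the starting molecule.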